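Notes to self on the fragmentation of `NC1=NCC1`. The forecaster's first thought on seeing the structures was that a four-membered ring would come apart into two pieces, each with a new pi bond. The labelled reaction is `N[C:2]1=[N:6][CH2:9][CH2:3]1>>[CH2:9]=[CH2:3].N[C:2]#[N:6]`. The reactant is a ring of four atoms, C2, N6, C9 and C3, with an amino group attached to C2. To get to the products `[CH2:9]=[CH2:3]` and `[N:6]#[C:2]N`, two ring bonds have to go. C3-C2 breaks. C9-N6 breaks. What stays behind is a two-carbon fragment made of C9 and C3, and a fragment made of C2 and N6 that keeps the amino group.

Now the forecast, retold briefly. The forecaster reasoned that a thermal four-centre path with both bonds going evenly would be orbitally unfavourable. It expected one of the two ring bonds to be stretched much further than the other at the saddle point. The forecaster argued that the lone pair of the amino group would feed into the developing cyano group as C3-C2 stretches. It also thought that the amino group would stabilise positive or radical-like character at C2. The forecaster concluded that C3-C2 should be the more elongated bond at the saddle point. The forecaster mistook the bond to nitrogen for the stronger one, though such a carbon-nitrogen single bond is normally the weaker of the two, and on that premise expected it to be stretched by a smaller amount. For the barrier the forecaster reasoned that cycloreversions of four-membered rings would need real activation, and it expected the donor group and the release of ring energy to moderate that. On the position of the saddle point the forecaster judged that one bond would be largely gone while the other would only have started, and it guessed central overall.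

On to the calculation, geometry first. I start from the ring as it sits in the minimum. The optimised structure has C3-C2 at 1.51 Å at the reactant end of the path and C9-N6 at 1.49 Å. These are the two reference values for the stretches at the saddle point, where the reacting atoms form a ring of four atoms. The carbon-carbon ring bond there: the calculation finds C3-C2 at 1.73 Å at the transition state. The forecast of 2.20 Å for C3-C2 was 0.47 Å too long. Then the ring bond to nitrogen, which comes out as C9-N6 at 2.30 Å. For this second distance, the forecast of 1.90 Å for C9-N6 was 0.40 Å too short.

Next question for my notes: how far has each bond come in terms of bond order? A convention before anything else: bond orders are Wiberg bond orders in the IAO basis and charges are IAO charges, at B3LYP-D3(BJ)/def2-SVP. For the two breaking bonds, the bond order of C3-C2 at the transition state, 0.57, is larger than that of C9-N6, 0.22. Expressed as progress, C3-C2 stands at 43% of its change in bond order at the transition state, and C9-N6 stands at 78% of its change in bond order. The two bonds that build up pi character can be checked at the same point: the saddle point shows C9-C3 with a bond order of 1.21 and C2-N6 with a bond order of 1.81. As for the sequence, along the path C9-N6 changes before C3-C2, and the path runs in one stage. To put one figure on the whole thing, on average the two breaking bonds stand at 60% of their change in bond order at the transition state. Where the saddle point sits on the path: the blind forecast that the transition state would be central does not hold: the saddle point is late.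

A quick look at charges, reactant beside saddle point for the same atom. Nitrogen has N6 with a charge of -0.40 e at the reactant end of the path and then N6 with a charge of -0.45 e at the transition state. The carbon that carries the amino group has C2 with a charge of 0.25 e at the reactant end of the path and then C2 with a charge of 0.25 e at the transition state.

Energies come at the end. Convention for these: the level is ωB97M-V/def2-TZVP//B3LYP-D3(BJ)/def2-SVP in the gas phase and the energies are given in electronic energy, unless something else is named; a barrier is counted from the minimum at the reactant end of the path. From one end of the path to the other, the computed result is a 10.0 kcal/mol reaction energy in electronic energy between the minima at the two ends of the path at ωB97M-V/def2-TZVP//B3LYP-D3(BJ)/def2-SVP in the gas phase. The climb to the saddle point is a barrier in electronic energy above the minimum at the reactant end of the path at ωB97M-V/def2-TZVP//B3LYP-D3(BJ)/def2-SVP in the gas phase that comes to 74.3 kcal/mol. On that height, the blind forecast of 36.0 kcal/mol for the barrier in electronic energy above the minimum at the reactant end of the path at ωB97M-V/def2-TZVP//B3LYP-D3(BJ)/def2-SVP in the gas phase was 38.3 kcal/mol too low.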